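Note to self on what "the barrier" means here. Bonds to track in `N1[C@@H](C(=O)OC)Cc2[c:5]([Cl:1])ncn2C1=O.Fc1cc[c:2](cc1)[O-:9]>>c1(cc[c:2]([O:9][c:5]2c3n(cn2)C(=O)N[C@H](C3)C(OC)=O)cc1)F.[Cl-:1]`: C5-O9 has to form and C5-Cl1 has to break.

Reading the drawing: the substrate `C1(=O)n2c(C[C@H](C(OC)=O)N1)[c:5](nc2)[Cl:1]` is a bicycle, a five-membered ring with two nitrogens fused to a six-membered ring that holds a ring carbonyl and bears the ester group. Within the five-membered ring, C5 bears Cl1 and has a ring nitrogen and a ring carbon as neighbours. The 4-fluorophenoxide `Fc1cc[c:2](cc1)[O-:9]` carries its negative charge on O9, and O9 is bonded to C2. In the product `[C@@H]1(C(OC)=O)NC(n2cn[c:5](c2C1)[O:9][c:2]1ccc(cc1)F)=O`, O9 links C5 and C2, and `[Cl-]` stands apart as the chloride anion.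

What happens here is an attack of an anion on a halogen-bearing aromatic carbon.

So what do I need to pin down? How high is the saddle point? In which kind of energy, and counted from what? Where do the products lie?

Fixing terms: values are gas-phase electronic energy, measured from the separated molecules, except where stated. The coordinates and energies were produced by OrbMol v2, a neural network potential.

On that footing the step faces a barrier that comes to 12.7 kcal/mol above the separate molecules, in electronic energy. A single initial conformer underlies the barrier.

Next kind of energy: free energy, with the low modes treated after Grimme. That treatment places the contribution of each vibration between that of an oscillator and that of a free rotor, closer to the rotor the softer the vibration. For this step, free energy (298 K and 1 atm, low modes treated after Grimme) instead of electronic energy raises the barrier from the isolated molecules by 14.0 kcal/mol. The free-energy entry in my notes is a barrier that comes to 26.7 kcal/mol above the separated molecules, in free energy.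

Now the zero. Where does the count begin? Two reactants offer two choices, and the gap between them is worth writing down: counting from the complex of the two partners instead of the isolated molecules puts 23.2 kcal/mol on the electronic barrier. With the other zero, the step faces a barrier that comes to 35.9 kcal/mol above the complex of both partners, in electronic energy. Its counterpart in the other kind of energy is a barrier that comes to 35.8 kcal/mol above the complex of the two partners, in free energy.

Last question: where does the step go? The reaction has a reaction energy that comes to -22.2 kcal/mol from the first minimum to the last, the products staying together as one complex (a count from the complex of the reactants, not from the separated molecules), in electronic energy. The potential approximates ωB97M-V/def2-TZVPD. To agree with DFT on steps of this kind, the energy of the saddle point was lowered by three tenths of a kcal/mol.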